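How high is the barrier for `CN1[CH2:8][CH:4]=[C:6](C[Si](C)(C)C)[CH2:7]1>>Cn1[cH:8][cH:4][c:6](C[Si](C)(C)C)[cH:7]1.[H][H]`, and how much does that number depend on the level of theory?

Begin with the bonds that have to be made and broken. H8 is bonded to C8 and H7 to C7, and H8-H7 forms, so one new bond joins the two hydrogens. H8-C8 breaks and C7-H7 breaks. That is one bond formed and two broken, and the remaining changes lie inside the ring. The ring has five members: the nitrogen, C8, C4, C6 and C7. C8 and C7 are both bonded to the nitrogen, which also carries a methyl group, while C6 bears the trimethylsilylmethyl group. C4-C6 is the one double bond of the ring as drawn, and it drops to a single bond. C8-C4 gains double-bond character, and C6-C7 gains double-bond character.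

The step drawn here, read from left to right, is a loss of dihydrogen from a five-membered ring (a 1,4-elimination across the ring).

The saddle point and the minima on both sides were optimised at B3LYP-D3(BJ)/def2-SVP in the gas phase, and every other level is a single point on those geometries. Three questions are open. How high does the saddle point stand above the reactant? What separates the two sides of the step? How far do these numbers differ from level to level?

One convention comes before the numbers: energies are given in electronic energy at B3LYP-D3(BJ)/def2-SVP in the gas phase, unless something else is named, and a barrier is counted from the reactant at its lowest located minimum. For the step on its home level, the calculation gives a barrier of 45.5 kcal/mol in electronic energy above the reactant at its lowest located minimum at B3LYP-D3(BJ)/def2-SVP in the gas phase.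

What do the other levels give for the barrier, one after another? The opening single point assigns the step a barrier of 49.8 kcal/mol in electronic energy above the reactant at its lowest located minimum at M06-2X/6-31G(d)//B3LYP-D3(BJ)/def2-SVP in the gas phase. The second yields a barrier of 48.9 kcal/mol in electronic energy above the reactant at its lowest located minimum at M06-2X/6-311+G(d,p)//B3LYP-D3(BJ)/def2-SVP in the gas phase. Third in line comes a barrier of 44.7 kcal/mol in electronic energy above the reactant at its lowest located minimum at PBE0-D3(BJ)/def2-TZVP//B3LYP-D3(BJ)/def2-SVP in the gas phase. The last one closes the list with a barrier of 47.8 kcal/mol in electronic energy above the reactant at its lowest located minimum at ωB97M-V/def2-TZVP//B3LYP-D3(BJ)/def2-SVP in the gas phase.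

Now compare the two sides: the reactant on one, the new ring and dihydrogen on the other. The calculation assigns the step a reaction energy of 6.4 kcal/mol in electronic energy between the separate, relaxed molecules of the two sides at B3LYP-D3(BJ)/def2-SVP in the gas phase. In the same order of single points, the step next has a reaction energy of 9.7 kcal/mol in electronic energy between the separate, relaxed molecules of the two sides at M06-2X/6-31G(d)//B3LYP-D3(BJ)/def2-SVP in the gas phase. After that stands a reaction energy of 7.6 kcal/mol in electronic energy between the separate, relaxed molecules of the two sides at M06-2X/6-311+G(d,p)//B3LYP-D3(BJ)/def2-SVP in the gas phase. The third single point yields a reaction energy of 8.7 kcal/mol in electronic energy between the separate, relaxed molecules of the two sides at PBE0-D3(BJ)/def2-TZVP//B3LYP-D3(BJ)/def2-SVP in the gas phase. The list ends with a reaction energy of 8.2 kcal/mol in electronic energy between the separate, relaxed molecules of the two sides at ωB97M-V/def2-TZVP//B3LYP-D3(BJ)/def2-SVP in the gas phase.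

What remains is the barrier at each single point set against the barrier on the home geometries, so let us go through the same order once more. For the opening single point, in electronic energy in the gas phase, the change from B3LYP-D3(BJ)/def2-SVP to M06-2X/6-31G(d)//B3LYP-D3(BJ)/def2-SVP raises the barrier, counted from the reactant at its lowest located minimum, by 4.3 kcal/mol. For the second, in electronic energy in the gas phase, the change from B3LYP-D3(BJ)/def2-SVP to M06-2X/6-311+G(d,p)//B3LYP-D3(BJ)/def2-SVP raises the barrier, counted from the reactant at its lowest located minimum, by 3.4 kcal/mol. For the third, in electronic energy in the gas phase, the change from B3LYP-D3(BJ)/def2-SVP to PBE0-D3(BJ)/def2-TZVP//B3LYP-D3(BJ)/def2-SVP moves the barrier, counted from the reactant at its lowest located minimum, by 0.8 kcal/mol, which counts as about the same. And for the last, in electronic energy in the gas phase, the change from B3LYP-D3(BJ)/def2-SVP to ωB97M-V/def2-TZVP//B3LYP-D3(BJ)/def2-SVP raises the barrier, counted from the reactant at its lowest located minimum, by 2.4 kcal/mol.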